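I start with the two molecules as drawn: `C[N-:6][N+:8]#[C:4]C(F)(F)F` and `[CH2:2]=[CH:3]C1CC1`. In the three-atom partner, C4 carries the trifluoromethyl group. C4 is triply bonded to N8, which bears the formal positive charge. N8 is joined to N6, which bears the formal negative charge and a methyl group. In the alkene, C3 carries the cyclopropyl ring and one hydrogen. C2 is the plain methylene end.

Now the product, `C[N:6]1[CH2:2][C@H:3](C2CC2)[C:4](C(F)(F)F)=[N:8]1`. I trace its new ring atom by atom: N6, N8, C4, C3, C2, and back to N6. Two bonds are new. C4-C3 forms. N6-C2 forms. The carbon with the trifluoromethyl group is joined to the carbon with the cyclopropyl ring, and the nitrogen with the methyl group takes the methylene end. C4-N8 drops to a double bond. C3-C2 drops to a single bond. At the saddle point the reacting atoms form a ring of five atoms.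

I need a convention before any energy. Here the level is B3LYP-D3(BJ)/def2-SVP in the gas phase and the energies are given in electronic energy, unless something else is named; a barrier is counted from the separated molecules. The saddle point and the minima on both sides were optimised there, and every other level is a single point on those geometries.

What is open? How does the barrier of this step differ when I go from the geometry's own level to each of the others? And what is the barrier itself at each?

I take the shifts before the barriers. I begin with the level that keeps the name of the geometry's own and changes only the basis set: set against B3LYP-D3(BJ)/def2-SVP, B3LYP-D3(BJ)/def2-TZVP//B3LYP-D3(BJ)/def2-SVP raises the barrier, counted from the separated molecules, by 3.9 kcal/mol, both in electronic energy in the gas phase. Next the two levels that share another name. For the one: set against B3LYP-D3(BJ)/def2-SVP, M06-2X/6-31G(d)//B3LYP-D3(BJ)/def2-SVP raises the barrier, counted from the separated molecules, by 2.5 kcal/mol, both in electronic energy in the gas phase. For the other: set against B3LYP-D3(BJ)/def2-SVP, M06-2X/6-311+G(d,p)//B3LYP-D3(BJ)/def2-SVP raises the barrier, counted from the separated molecules, by 4.3 kcal/mol, both in electronic energy in the gas phase. One level remains: set against B3LYP-D3(BJ)/def2-SVP, ωB97X-D/def2-SVP//B3LYP-D3(BJ)/def2-SVP raises the barrier, counted from the separated molecules, by 2.7 kcal/mol, both in electronic energy in the gas phase.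

Now the barriers themselves, in the same order. At the geometry's own level the calculation has a 2.6 kcal/mol barrier in electronic energy above the separated molecules at B3LYP-D3(BJ)/def2-SVP in the gas phase. Then comes a 6.5 kcal/mol barrier in electronic energy above the separated molecules at B3LYP-D3(BJ)/def2-TZVP//B3LYP-D3(BJ)/def2-SVP in the gas phase. After it I note a 5.1 kcal/mol barrier in electronic energy above the separated molecules at M06-2X/6-31G(d)//B3LYP-D3(BJ)/def2-SVP in the gas phase. Its partner yields a 6.9 kcal/mol barrier in electronic energy above the separated molecules at M06-2X/6-311+G(d,p)//B3LYP-D3(BJ)/def2-SVP in the gas phase. The remaining single point comes out as a 5.3 kcal/mol barrier in electronic energy above the separated molecules at ωB97X-D/def2-SVP//B3LYP-D3(BJ)/def2-SVP in the gas phase.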